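Let us begin with what the forecaster could see, and what it could not. It had the structures, the bonds that change, the level, the medium and the question; it had no number from the calculation. You start from the same place. Here is the reaction as drawn: `N[CH2:5]/[N:3]=[CH:4]/O.[CH4:2]>>N[CH2:5][CH:4](O)[NH:3][CH3:2]`. Partner A is `N[CH2:5]/[N:3]=[CH:4]/O`, which bears N3, C4 and C5, and partner B is `[CH4:2]`, which bears C2 and H2.

What can you read off the drawing? In partner A, N3 is joined to C5, which carries the amino group, and N3 has a double bond to C4, which carries the hydroxyl group. Partner B is a single carbon, C2, with its hydrogens, among them H2. Now count the changes. Three bonds form: C4-C5, C2-N3 and N3-H2. Two break: C5-N3 and C2-H2. C4-N3 drops to a single bond. So C5 moves from N3 to C4, while C2 and H2 both end up on N3.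

What did the forecaster make of this? It reasoned that partner B is the worst partner available, with no lone pairs, no polarity and a strong bond to break. The forecaster argued that the hydroxyl and amino groups would offer little help. It expected a barrier beyond anything thermally accessible. The forecaster expected C5-N3 to be strongly stretched at the saddle point, since the shift of C5 should be advanced before partner B is split. N3-H2 should lie between a full bond and a nonbonded contact, with the hydrogen partly transferred. The forecaster concluded that the transition state would be late, since C2-H2 would have to be largely broken and the new bonds largely formed before any descent to the product.

Now to the calculation. From here on, energies are given in electronic energy at ωB97M-V/def2-TZVP//B3LYP-D3(BJ)/def2-SVP in the gas phase, unless something else is named, and a barrier is counted from the separated molecules. It locates a saddle point with a single imaginary frequency of 545i cm-1. How high is that saddle point? On the geometries optimised at B3LYP-D3(BJ)/def2-SVP, the saddle point's and those of the minima on both sides, the barrier in electronic energy above the separated molecules in the gas phase comes to 87.8 kcal/mol at B3LYP-D3(BJ)/def2-SVP, 91.3 kcal/mol at M06-2X/def2-TZVP and 90.3 kcal/mol at ωB97M-V/def2-TZVP. The blind forecast of 112.0 kcal/mol for the barrier in electronic energy above the separated molecules at ωB97M-V/def2-TZVP//B3LYP-D3(BJ)/def2-SVP in the gas phase came out 21.7 kcal/mol too high.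

Where does the cost sit? The electronic distortion energy of partner A at B3LYP-D3(BJ)/def2-SVP in the gas phase, 90.5 kcal/mol, is larger than that of partner B, 5.6 kcal/mol. Against these stands an electronic interaction energy of -8.3 kcal/mol between the two distorted partners at the transition state at B3LYP-D3(BJ)/def2-SVP in the gas phase.

Turn now to the geometry. What of the hydrogen moving to N3? The optimised structure has N3-H2 measuring 1.29 Å at the transition state. The forecast of 1.35 Å for N3-H2 came out 0.06 Å too long, which counts as a hit.

And the bond that N3 gives up? Starting from C5-N3 measuring 1.46 Å at the reactant end of the path, the path reaches C5-N3 measuring 2.25 Å at the transition state. The forecast of 2.05 Å for C5-N3 came out 0.20 Å too short. The structure also has C4-C5 measuring 1.62 Å, C2-N3 measuring 2.28 Å and C2-H2 measuring 1.22 Å.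

For what comes next, charges are IAO charges and bond orders are Wiberg bond orders in the IAO basis, at B3LYP-D3(BJ)/def2-SVP. Which way does charge move? The gap from the HOMO of partner A to the LUMO of partner B at B3LYP-D3(BJ)/def2-SVP, 8.5 eV, is smaller than the gap from the HOMO of partner B to the LUMO of partner A at B3LYP-D3(BJ)/def2-SVP, 11.2 eV, and partner A has taken up 0.23 e of charge at the transition state.

How far has each bond come? C5-N3 has made 91% of its change in bond order at the transition state, and C4-C5 has made 82% of its change in bond order. N3-H2 has made 42% of its change in bond order, C2-H2 has made 44% of its change in bond order and C2-N3 has made 37% of its change in bond order. The several forming and breaking bonds have made 59% of their change in bond order on average. The blind forecast that the transition state would be late does not hold: this is a central transition state.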